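Let us start with the bonds, and with the drawing that holds them: `C[N:3]1[CH2:7][C@@:6](C)(c2cccc(F)c2)[C:8]1=O>>C[N:3]=[C:8]=O.C[C:6](c1cccc(F)c1)=[CH2:7]`. On the left we see a ring of four atoms, and on the right we see two separate molecules. C6-C8 breaks. C7-N3 breaks. In the same step C6-C7 rises to a double bond, and N3-C8 rises to a double bond. The methyl group and the fluorophenyl ring stay on C6, the other methyl group stays on N3, and the oxygen stays on C8. The step drawn here, read from left to right, is a [2+2] cycloreversion of a beta-lactam to an alkene and an isocyanate.

So we have one saddle point on the board, and several figures can be quoted as its barrier. How high does it lie? How does the figure move as we pass from one kind of energy to the next? And what becomes of it when the geometries stay put and the level changes?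

We need a convention before we write anything down. Here the level is ωB97M-V/def2-TZVP//B3LYP-D3(BJ)/def2-SVP in the gas phase, energies are told in electronic energy and a barrier is measured from the reactant at its lowest located minimum, save where something else is named. On that footing the calculation gives a barrier that comes to 60.8 kcal/mol above the reactant at its lowest located minimum, in electronic energy at ωB97M-V/def2-TZVP//B3LYP-D3(BJ)/def2-SVP in the gas phase.

Now we walk through the kinds of energy, one at a time, keeping the same structures. Zero-point energy is the vibrational energy that a molecule keeps even in its lowest vibrational state. With that term in place we write a barrier that comes to 57.6 kcal/mol above the reactant at its lowest located minimum, in electronic energy with zero-point energy at ωB97M-V/def2-TZVP//B3LYP-D3(BJ)/def2-SVP in the gas phase. Next on the board comes a barrier that comes to 58.1 kcal/mol above the reactant at its lowest located minimum, in enthalpy at ωB97M-V/def2-TZVP//B3LYP-D3(BJ)/def2-SVP in the gas phase. The computed free energy then offers a barrier that comes to 56.1 kcal/mol above the reactant at its lowest located minimum, in free energy (harmonic, 1 atm) at ωB97M-V/def2-TZVP//B3LYP-D3(BJ)/def2-SVP in the gas phase. Once the low modes get their own treatment, we have a barrier that comes to 56.9 kcal/mol above the reactant at its lowest located minimum, in free energy (low modes after Grimme, 1 atm) at ωB97M-V/def2-TZVP//B3LYP-D3(BJ)/def2-SVP in the gas phase. What about the standard state? The harmonic treatment shows a barrier that comes to 56.1 kcal/mol above the reactant at its lowest located minimum, in free energy (harmonic, 1 M) at ωB97M-V/def2-TZVP//B3LYP-D3(BJ)/def2-SVP in the gas phase. The treatment of the low modes shows a barrier that comes to 56.9 kcal/mol above the reactant at its lowest located minimum, in free energy (low modes after Grimme, 1 M) at ωB97M-V/def2-TZVP//B3LYP-D3(BJ)/def2-SVP in the gas phase.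

Let us go back to the bare electronic energy and set the levels side by side. The barrier in electronic energy above the reactant at its lowest located minimum in the gas phase, always with the saddle point and the minima on both sides as optimised at B3LYP-D3(BJ)/def2-SVP, comes to 58.4 kcal/mol at B3LYP-D3(BJ)/def2-SVP, 53.6 kcal/mol at B3LYP-D3(BJ)/def2-TZVP, 62.9 kcal/mol at M06-2X/6-31G(d) and 60.8 kcal/mol at ωB97M-V/def2-TZVP. Taken one at a time, going from B3LYP-D3(BJ)/def2-SVP to B3LYP-D3(BJ)/def2-TZVP//B3LYP-D3(BJ)/def2-SVP, in electronic energy in the gas phase, lowers the barrier, counted from the reactant at its lowest located minimum, by 4.8 kcal/mol. In the same way, going from B3LYP-D3(BJ)/def2-SVP to M06-2X/6-31G(d)//B3LYP-D3(BJ)/def2-SVP, in electronic energy in the gas phase, raises the barrier, counted from the reactant at its lowest located minimum, by 4.5 kcal/mol.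

Where does the step lead? The path shows a reaction energy that comes to 8.5 kcal/mol between the minima at the two ends of the path, in electronic energy at B3LYP-D3(BJ)/def2-SVP in the gas phase. The step shows a reaction energy that comes to 10.7 kcal/mol between the minima at the two ends of the path, in electronic energy at ωB97M-V/def2-TZVP//B3LYP-D3(BJ)/def2-SVP in the gas phase.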